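Look at the board with me. `[CH2:8]=[N+:9]=[N-:1].O=S(=O)(c1ccc(Cl)cc1)[C:5]#[N:7]>>O=S(=O)(c1ccc(Cl)cc1)[C:5]1=[N:7][N:1]=[N:9][CH2:8]1` What sits at the reacting atoms? On the left you have the diazo compound `[CH2:8]=[N+:9]=[N-:1]`. Its carbon, C8, is a methylene end carrying two hydrogens, and it is joined to N9, which bears the formal plus charge. N9 is also joined to N1, the terminal nitrogen, which bears the formal minus charge. The other molecule is `[N:7]#[C:5]S(=O)(=O)c1ccc(Cl)cc1`. Its carbon C5 carries a sulfonyl group, and that sulfur also holds two oxygens and a benzene ring with a chlorine para to it. N7 is joined to C5 by a triple bond and carries nothing else.

The step drawn here, read from left to right, is a 1,3-dipolar cycloaddition of a diazo compound to a nitrile.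

Now compare the two sides of the drawing. What must happen to the atoms? Two bonds form, C8-C5 and N1-N7. You can also read C5-N7 as a triple bond on the left and a double bond on the right, and C8-N9 drops to a single bond. The drawn product is `O=S(=O)([C:5]1=[N:7][N:1]=[N:9][CH2:8]1)c1ccc(Cl)cc1`, a ring of five atoms. The sulfonyl group stays on C5, and C8 keeps its two hydrogens. That leaves two open matters, and you will meet each on the way along the path: the place of the transition state and the order of the two new bonds.

Two conventions come in here. Barriers are counted from the complex of the two partners; unless something else is named they are given in electronic energy, in the gas phase, at B3LYP-D3(BJ)/def2-SVP. And by bond order is meant the Wiberg bond order in the IAO basis, by charge the IAO charge.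

Start from the reactant end and watch the gap between C8 and C5 and the gap between N1 and N7. 3% into the stretch of the path in which the bonds change, the electronic energy at B3LYP-D3(BJ)/def2-SVP in the gas phase stands at 3.0 kcal/mol above the complex of the two partners; C8-C5 is 2.50 Å long (bond order 0.11), N1-N7 is 2.81 Å long (0.05).

Where does the transition state lie? The transition state comes at 31% of the stretch of the path in which the bonds change. How high is that saddle point? The climb comes out as a barrier of 7.1 kcal/mol in electronic energy above the complex of the two partners at B3LYP-D3(BJ)/def2-SVP in the gas phase. Beside it stands a barrier of 9.6 kcal/mol in electronic energy above the complex of the two partners at ωB97M-V/def2-TZVP//B3LYP-D3(BJ)/def2-SVP in the gas phase. And how far have the forming bonds come there? The two forming bonds have made 29% of their change in bond order at the transition state, on average: by that measure (under 40% early, over 60% late) it is early; where it lies on the way, in per cent of the stretch, is another measure.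

The path runs in one stage. Do C8-C5 and N1-N7 change together, or one after the other? Along the path N1-N7 lags behind C8-C5. Bond by bond, C8-C5 reaches half of its change at 36% of the stretch of the path in which the bonds change, and N1-N7 reaches half of its change at 68% of that stretch.

Now look once more at C8-C5 and N1-N7. 100% into the stretch of the path in which the bonds change, the electronic energy at B3LYP-D3(BJ)/def2-SVP in the gas phase stands at 12.1 kcal/mol below the complex of the two partners; C8-C5 is 1.50 Å long (bond order 0.98), N1-N7 is 1.56 Å long (0.91). At 100% of that stretch the path is not yet at its end: the energy there lies 3.5 kcal/mol above the minimum at the product end of the path. The calculation gives a reaction energy of -15.6 kcal/mol in electronic energy between the minima at the two ends of the path at B3LYP-D3(BJ)/def2-SVP in the gas phase.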